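In `CO[CH2:5][C@@H:8](C)[CH2:3][OH:1]>>CO/[CH:5]=[CH:8]\C.[O:1]=[CH2:3].[H][H]`, the reactant `CO[CH2:5][C@@H:8](C)[CH2:3][OH:1]` is an open-chain alcohol and methyl ether: C5 is a methylene carbon bound to the methoxy oxygen, C8 next to it is a stereocentre bearing a methyl group and one hydrogen, and C3, the methylene carbon on the other side of C8, bears the hydroxyl oxygen O1. A hydrogen-hydrogen bond forms, a carbon-carbon bond breaks, a carbon-hydrogen bond breaks, a hydrogen-oxygen bond breaks, a carbon-carbon single bond becomes a double bond and a carbon-oxygen single bond becomes a double bond: this step and the other members of its class, steps that start from one molecule, taken from two public data sets and computed anew, share this pattern of bonds. The sorting looks at the changing bonds and at which of them share an atom, at nothing beyond in the molecule; the members hold up to 8 non-hydrogen atoms. H5 is one of the two hydrogens on C5, and H1 is the hydroxyl hydrogen on O1. Three bonds break in this step: C5-H5, O1-H1 and the chain bond C8-C3. The new bond H5-H1 joins the two departing hydrogens. At the saddle point the reacting atoms C5, C8, C3, O1, H1 and H5 form a ring of six atoms. C5-C8 rises to a double bond, which gives the enol ether `C/[CH:8]=[CH:5]\OC` with the methoxy and methyl groups cis across it and one hydrogen on each of C5 and C8. C3-O1 rises to a double bond, which gives formaldehyde `[CH2:3]=[O:1]`, and H5-H1 is the bond of dihydrogen `[H][H]`. Counted from the minimum at the reactant end of the path: electronic energies, gas phase, geometries from B3LYP-D3(BJ)/def2-SVP throughout. 79.2 kcal/mol at B3LYP/def2-SVP, 78.0 kcal/mol at B3LYP-D3(BJ)/def2-SVP: this step's barrier moves by -1.2 kcal/mol between the two. Of its class 42 steps are computed alike: for them that move has a median of -1.5 kcal/mol, and eight of ten lie between -1.9 kcal/mol and -1.1 kcal/mol: this step lies inside that span. A next step of this class computed alike: its barrier at B3LYP/def2-SVP plus the class's median, give or take 0.4 kcal/mol, is what to expect at B3LYP-D3(BJ)/def2-SVP: it held in eight of ten or more of these steps. Left as it stands, this step's 79.2 kcal/mol at B3LYP/def2-SVP lies 1.2 kcal/mol from its barrier at B3LYP-D3(BJ)/def2-SVP; adding the median gives 77.7 kcal/mol and leaves 0.3 kcal/mol: within the allowance. The 42 steps counted include this step. With the geometries unchanged, a better level, ωB97M-V/def2-TZVP, gives this step a barrier of 87.6 kcal/mol.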